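Question: for the rearrangement `C[C@H:7]([O:6]N)[C@@H:4](N)[CH2:8]O>>C[C@@H:7]([CH2:8]O)[C@H:4](N)[O:6]N`, where along the path does the transition state lie, how high is it, and in what sequence do the four bonds change?

Start with what the drawn structures show. In the reactant `C[C@H:7]([O:6]N)[C@@H:4](N)[CH2:8]O`, C7 carries a methyl group and the oxygen O6, and O6 in turn carries an amino group. The neighbouring carbon C4 carries an amino group of its own and the methylene carbon C8, which bears a hydroxyl group. In the product `C[C@@H:7]([CH2:8]O)[C@H:4](N)[O:6]N` the two substituents have traded places. C4-C8 breaks and C7-C8 forms. C7-O6 breaks and C4-O6 forms. The reacting atoms C4, O6, C7 and C8 make up a ring of four atoms at the transition state.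

From the structures alone, the forecaster reasoned that both migrating groups would have to cross the bond between C4 and C7 in a single event. It reasoned that two bonds partly broken and two partly made in one array should cost a great deal of energy. The forecaster thought that a saturated carbon such as C8 would bridge poorly, while it thought that O6 with its lone pairs would bridge more readily. The amino groups were expected to soften the cost only a little. The forecaster argued that reactant and product should lie close in energy, since they hold the same types of bond, and that the transition state should therefore sit near the middle of the path. Within the carbon migration, it expected the old bond C4-C8 to loosen ahead of the closing of C7-C8, because the oxygen bridge would pull the skeleton toward the product. The forecaster pictured one saddle with no resting place on the way, so the path should run as a single event.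

Now follow the computed path from the reactant end. Two conventions come in here. On the energies: unless something else is named, an energy here is an electronic energy at B3LYP-D3(BJ)/def2-SVP in the gas phase, and a barrier is counted from the minimum at the reactant end of the path. On the bonds: the bond orders are of Wiberg's kind, in the IAO basis.

Look at the two old bonds, C4-C8 and C7-O6, at the start of the stretch. 2% into the stretch of the path in which the bonds change, the electronic energy at B3LYP-D3(BJ)/def2-SVP in the gas phase stands at 25.3 kcal/mol above the minimum at the reactant end of the path; C7-C8 is 2.48 Å long (bond order 0.02), C4-O6 is 2.59 Å long (0.02), C4-C8 is 1.78 Å long (0.86), C7-O6 is 1.63 Å long (0.84).

Where is the top of the path? The transition state comes at 38% of the stretch of the path in which the bonds change. The calculation finds there a barrier in electronic energy above the minimum at the reactant end of the path at B3LYP-D3(BJ)/def2-SVP in the gas phase that comes to 78.0 kcal/mol. A single-point energy on the same geometry gives a barrier in electronic energy above the minimum at the reactant end of the path at ωB97M-V/def2-TZVP//B3LYP-D3(BJ)/def2-SVP in the gas phase that comes to 85.8 kcal/mol. On the height, the blind forecast of 52.0 kcal/mol for the barrier in electronic energy above the minimum at the reactant end of the path at B3LYP-D3(BJ)/def2-SVP in the gas phase came out 26.0 kcal/mol too low. As to the place of the saddle, the blind forecast that the transition state would be central holds: judged by how far the bond changes have come, the transition state is central.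

Beyond the top, the thing to watch is how the carbon C8 and the oxygen O6 each stand toward their new partners. 74% into the stretch of the path in which the bonds change, the electronic energy at B3LYP-D3(BJ)/def2-SVP in the gas phase stands at 32.1 kcal/mol above the minimum at the reactant end of the path; C7-C8 is 1.58 Å long (bond order 0.94), C4-O6 is 2.22 Å long (0.46), C4-C8 is 2.40 Å long (0.02), C7-O6 is 2.60 Å long (0.01).

Do the bonds change as one set or in sequence? For the two breaking bonds, along the path C7-O6 and C4-C8 change together. Between the two forming bonds, along the path C4-O6 lags behind C7-C8. The marks of the two new bonds are these: C7-C8 is half changed at 44% of the stretch of the path in which the bonds change, and C4-O6 is half changed at 76% of that stretch. So the forecaster's guess that O6 would bridge more readily than C8 does not hold on this path.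

That leaves the carbon migration itself. The blind forecast that C4-C8 would change before C7-C8 along the path has the numbers leaning its way: they put C4-C8 ahead at the start of the stretch, though not by enough on every measure for a firm call.

Last comes the profile as a whole: the forecast that the path would run in one stage holds: the path runs in one stage.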